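On seeing the two structures, the forecaster thought of a nitrone adding across the double bond of an enal. Written with its labels, the step is `COC(=O)C[N+:1](=[CH2:2])[O-:5].C/[CH:6]=[CH:9]/C=O>>COC(=O)C[N:1]1[CH2:2][C@H:6](C)[C@@H:9](C=O)[O:5]1`. As drawn, C2-C6 forms and O5-C9 forms, and the ring of the product, `COC(=O)C[N:1]1[CH2:2][C@H:6](C)[C@@H:9](C=O)[O:5]1`, counts five atoms: N1, C2, C6, C9 and O5. C6 carries the methyl group and C9 carries the aldehyde group. To fix the names, partner A is `[CH2:2]=[N+:1]([O-:5])CC(=O)OC`, which bears N1, C2 and O5, and partner B is `C/[CH:6]=[CH:9]/C=O`, which bears C6 and C9.

The forecaster mistook C2 for the nucleophilic end of its molecule, which in a nitrone is the oxygen, here O5. It reasoned that C6 was the electrophilic end of the other, since the aldehyde group would pull density away from it through the double bond. The carbon-carbon contact was therefore expected to be the tighter of the two at the saddle point, and the oxygen-carbon contact was expected to stay the wider one. The forecaster thought that the methyl group would resist the approach somewhat, so that the difference between the two distances should stay moderate. For the height of the climb, the forecaster judged from what additions of this kind would usually cost when counted from the complex. It reasoned that the ring closure should release a good deal of energy, so the saddle point should come early and both new bonds should still be long there.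

Now to the computed result, geometry to begin with. The reacting atoms make a ring of five atoms at the saddle point, in the endo arrangement, with the aldehyde's carbonyl group s-cis to the reacting double bond beside it. The optimised saddle point has C2-C6 at 1.99 Å at the transition state. On this distance, the forecast of 2.18 Å for C2-C6 is 0.19 Å longer than the calculated value. The other contact is found as O5-C9 at 2.36 Å. The forecast of 2.38 Å for O5-C9 is 0.02 Å longer than the calculated value and counts as a hit. For scale, the finished ring shows C2-C6 at 1.54 Å at the product end of the path and O5-C9 at 1.44 Å.

How far have the two bonds come by then? A word on definitions is needed here: bond orders are Wiberg bond orders in the IAO basis and charges are IAO charges, at B3LYP-D3(BJ)/def2-SVP. By that count C2-C6 has made 50% of its change in bond order at the transition state, and O5-C9 has made 22% of its change in bond order. In the calculation the two forming bonds have made 36% of their change in bond order on average. As to where the saddle point lies along the way, the blind forecast that the transition state would be early holds: the transition state is early.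

What remains is the energy. The convention is this: unless something else is named, an energy here is an electronic energy with zero-point energy at PBE0-D3(BJ)/def2-TZVP on geometries from B3LYP-D3(BJ)/def2-SVP in the gas phase, and a barrier is counted from the complex of the two partners. The ring closure comes out with a reaction energy of -21.0 kcal/mol in electronic energy with zero-point energy between the minima at the two ends of the path at PBE0-D3(BJ)/def2-TZVP//B3LYP-D3(BJ)/def2-SVP in the gas phase. How much does the choice of functional matter for the climb? One of the other functionals yields a barrier of 14.6 kcal/mol in electronic energy with zero-point energy above the complex of the two partners at M06-2X/6-311+G(d,p)//B3LYP-D3(BJ)/def2-SVP in the gas phase. Another one returns a barrier of 15.2 kcal/mol in electronic energy with zero-point energy above the complex of the two partners at ωB97X-D/def2-TZVP//B3LYP-D3(BJ)/def2-SVP in the gas phase. The climb from the complex then comes out as a barrier of 10.4 kcal/mol in electronic energy with zero-point energy above the complex of the two partners at PBE0-D3(BJ)/def2-TZVP//B3LYP-D3(BJ)/def2-SVP in the gas phase. Regarding the height, the blind forecast of 13.5 kcal/mol for the barrier in electronic energy with zero-point energy above the complex of the two partners at PBE0-D3(BJ)/def2-TZVP//B3LYP-D3(BJ)/def2-SVP in the gas phase lies 3.1 kcal/mol over the calculated value.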